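Start with the groups on the reacting atoms in `CCC[CH2:9][OH:3].C[N:1]=[CH2:4]>>CCC[CH:9]=[O:3].C[NH:1][CH3:4]`. On the left, C9 carries a propyl chain, the oxygen O3 with its hydrogen H3, the hydrogen H9 and a second hydrogen that stays put. In the other reactant, N1 carries a methyl group and is drawn double-bonded to C4, a methylene end with nothing on it beyond its two hydrogens. The reacting atoms thus come in two neighbouring pairs: C9 and O3 on one side, C4 and N1 on the other.

As drawn, from left to right, this step is an uncatalysed transfer of two hydrogens from an alcohol to an imine.

As drawn, two bonds break and two form. H3 leaves O3 and goes to N1, so O3-H3 breaks and H3-N1 forms. H9 leaves C9 and goes to C4, so H9-C9 breaks and H9-C4 forms. C9-O3 rises to a double bond and C4-N1 drops to a single bond. The propyl chain and the methyl group on N1 are drawn unchanged on the right. The products are `CCCC=O` and `CNC`.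

The drawing gives the start and the finish; the path between them is what the calculation adds. Two hydrogens are on the move, H9 and H3, so the four bonds to hydrogen are the ones to follow along the path.

Energies are given in electronic energy at B3LYP-D3(BJ)/def2-SVP in the gas phase and a barrier is counted from the complex of the two partners, unless something else is named. Charges are IAO charges and bond orders are Wiberg bond orders in the IAO basis. Along the path the bonds change in one stage.

Look at the four bonds to H9 and H3 at a point on the climb. 24% into the stretch of the path in which the bonds change, the electronic energy at B3LYP-D3(BJ)/def2-SVP in the gas phase stands at 17.0 kcal/mol above the complex of the two partners; H9-C4 is 1.77 Å long (bond order 0.10), H3-N1 is 1.51 Å long (0.20), H9-C9 is 1.12 Å long (0.84), O3-H3 is 1.01 Å long (0.68).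

Where on the path does the transition state lie? The transition state comes at 48% of the stretch of the path in which the bonds change. How far have the four bonds moved there in bond order? The four forming and breaking bonds have made 49% of their change in bond order at the transition state, on average: by that measure (under 40% early, over 60% late) it is central; where it lies on the way, in per cent of the stretch, is another measure. How high does the transition state stand? The climb to it comes out as a barrier of 28.5 kcal/mol in electronic energy above the complex of the two partners at B3LYP-D3(BJ)/def2-SVP in the gas phase. Beside it stands a barrier of 35.2 kcal/mol in electronic energy above the complex of the two partners at ωB97M-V/def2-TZVP//B3LYP-D3(BJ)/def2-SVP in the gas phase.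

Now look again at H9-C4, H9-C9, O3-H3 and H3-N1 on the product side of the transition state. 75% into the stretch of the path in which the bonds change, the electronic energy at B3LYP-D3(BJ)/def2-SVP in the gas phase stands at 14.1 kcal/mol above the complex of the two partners; H9-C4 is 1.16 Å long (bond order 0.78), H3-N1 is 1.03 Å long (0.79), H9-C9 is 1.67 Å long (0.15), O3-H3 is 1.58 Å long (0.11). From the point at 75% of that stretch the energy has 19.2 kcal/mol yet to fall to the minimum at the product end of the path. The step has a reaction energy of -5.1 kcal/mol in electronic energy between the minima at the two ends of the path at B3LYP-D3(BJ)/def2-SVP in the gas phase.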